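What has to be made and broken in `C=[CH:1][C:2](=O)C/[C:5](C)=[CH:4]/N>>C=[CH:1][CH:4](N)[C:5]1(C)C[C:2]1=O`: C2-C5 and C4-C1 are the new bonds, and C2-C1 breaks. The steps of its class are taken from two public data sets and computed anew: those in which the same pattern of bonds between the same elements forms, breaks and changes in order.

Start with what's drawn. One open-chain molecule goes in, one molecule comes out, and the atoms are the same on both sides. Neither structure carries a formal charge. Walking along the reactant `C=[CH:1][C:2](=O)C/[C:5](C)=[CH:4]/N`: a terminal methylene carbon is double-bonded to C1, and C1, with one hydrogen, is bonded to the carbonyl carbon C2. That end of the chain is a vinyl ketone. C2 also bears the carbonyl oxygen and a methylene carbon that bridges it to C5. C5 bears a methyl group and is double-bonded to C4. C4 bears one hydrogen and the amino group. That end of the chain is an enamine.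

Note the spacing in the reactant: C2 and C5 stand on either side of the bridging methylene carbon, and C1 and C4 sit at separate points of the chain. C5-C4 drops to a single bond. The vinyl group leaves C2 and ends up on C4, with C1 as its point of attachment. The reacting atoms C1, C2, C5 and C4 form a ring of four atoms at the saddle point.

New in the product `C=[CH:1][CH:4](N)[C:5]1(C)C[C:2]1=O` is a ring of three carbons, a cyclopropanone, made up of C2, C5 and the methylene carbon. C2 is the ring's carbonyl carbon, C5 bears the methyl group and C4 outside the ring, and C4 now bears hydrogen, the amino group and the vinyl group.

Barriers from the minimum at the reactant end of the path, in electronic energy, in the gas phase, on geometries optimised at B3LYP-D3(BJ)/def2-SVP. +1.8 kcal/mol: by so much this step's barrier moves from M06-2X/def2-TZVP, 82.5 kcal/mol, to ωB97M-V/def2-TZVP, 84.3 kcal/mol. The class's own record, 256 steps computed alike: a median move of +0.8 kcal/mol, eight of ten from -0.4 kcal/mol to +2.1 kcal/mol: this step lies inside that span. Add the class's median to a barrier at M06-2X/def2-TZVP: in eight of ten or more of these steps the sum lay within 1.3 kcal/mol of the barrier at ωB97M-V/def2-TZVP; on a next step of the class allow for as much. This step's own sum, 83.3 kcal/mol, misses its barrier at ωB97M-V/def2-TZVP by 1.0 kcal/mol: within the allowance; taken as it is, the barrier at M06-2X/def2-TZVP misses that at ωB97M-V/def2-TZVP by 1.8 kcal/mol; this step is itself among the 256 steps counted.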